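Start with the groups on the reacting atoms, as you can read them from the drawing: a methyl group and a trimethylsilyl group share one carbon, and a chlorine atom sits on the end of a triple bond. Here is the reaction as drawn: `C[Si](C)(C)[C:7](C)=[N+:6]=[N-:1].Cl[C:8]#[CH:5]>>C[Si](C)(C)[C@:7]1(C)[N:6]=[N:1][C:8](Cl)=[CH:5]1`.

The step drawn here, read from left to right, is a 1,3-dipolar cycloaddition of a diazo compound to an alkyne.

Which molecule is which? The one on the left is the diazo compound, with a chain of three atoms: C7, N6 and N1. What does C7 carry? It carries the methyl group, the trimethylsilyl group and its double bond to N6. N6 bears the formal plus charge. N1, at the open end of the chain, bears the formal minus charge and has N6 as its only neighbour. The partner is chloroacetylene, a molecule of two carbons joined by a triple bond. C8 bears the chlorine atom and C5 bears the hydrogen atom.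

Which end of the chain meets which carbon? You can read that from the labels on the right-hand side. C7, the carbon with the silicon group, is joined to C5, the carbon with the hydrogen. N1 is joined to C8, the carbon with the chlorine. So two bonds form, C7-C5 and N1-C8. C7-N6 drops to a single bond, and C5-C8 drops to a double bond.

What is new in the product? It has a ring of five atoms, and the two formal charges are gone. C7 now has four single bonds and is drawn as a stereocentre.

Counted from the separated molecules: electronic energies, gas phase, geometries from B3LYP-D3(BJ)/def2-SVP throughout. Between B3LYP-D3(BJ)/def2-SVP and B3LYP-D3(BJ)/def2-TZVP this step's barrier moves by +2.1 kcal/mol: from 10.8 kcal/mol to 12.9 kcal/mol. Over 226 steps of the class, computed alike, that change has a median of +2.8 kcal/mol; its middle eight tenths run from +1.8 kcal/mol to +4.6 kcal/mol: this step lies inside that span. In eight of ten or more of these steps the class's median, added to the barrier at B3LYP-D3(BJ)/def2-SVP, gave the barrier at B3LYP-D3(BJ)/def2-TZVP to within 1.8 kcal/mol: on a next step of the class computed alike allow for that much. On this step itself 10.8 kcal/mol with the median added gives 13.6 kcal/mol, 0.7 kcal/mol from the 12.9 kcal/mol at B3LYP-D3(BJ)/def2-TZVP: within that allowance.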